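`Br[c:4]1[cH:5][cH:3]o[cH:8]1.C1CC1[CH:7]=[O:9]>>Br[C:4]1=[CH:5][C@@H:3]2O[C@H:8]1[C@H:7](C1CC1)[O:9]2` Of the two new bonds in this drawing, the carbon-carbon bond from the furan carbon beside the brominated position to the aldehyde carbon and the carbon-oxygen bond from the other furan carbon next to the ring oxygen to the carbonyl oxygen, which has come furthest at the transition state?

As drawn, a furan with bromine on a ring carbon meets an aldehyde that bears a cyclopropyl group, and an oxygen-bridged bicycle results: C8-C7 forms and C3-O9 forms. In the calculation, the reactant end of the path is one complex in which the two partners lie side by side.

Reactant end of the path, transition state, product end: in that order, the Wiberg orders (IAO basis, at B3LYP-D3(BJ)/def2-SVP) of the bonds that change: C8-C7 0.01, 0.58, 0.93; C3-O9 0.01, 0.39, 0.92; C4-C5 1.24, 1.56, 1.85; C8-C4 1.59, 1.18, 0.98; C5-C3 1.63, 1.24, 0.97; C7-O9 1.88, 1.33, 0.94.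

C8-C7 joins the furan carbon next to the brominated carbon to the aldehyde carbon, C3-O9 the opposite furan carbon to the carbonyl oxygen, and at the transition state C8-C7, which forms, has gone through 62% of its change in bond order, the most among the bonds that form or break, and C3-O9, which forms, through 42%, the least. In the mode that belongs to the single imaginary frequency of 545i cm-1 at the transition state, C8-C7 has the largest share of the stretching of the two forming bonds: 59%.

Again reactant end, transition state, product end of the path: the labelled atoms' IAO charges, at B3LYP-D3(BJ)/def2-SVP, in e: C8 0.00, 0.02, 0.07; C4 -0.12, -0.08, -0.09; C5 -0.20, -0.19, -0.18; C3 0.04, 0.19, 0.27; C7 0.26, 0.14, 0.08; O9 -0.39, -0.48, -0.41.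

C7 is the aldehyde carbon, with the cyclopropyl ring on one side and the carbonyl oxygen on the other; on the way to the transition state C7 has become more negative by 0.12 e: the largest such shift among the labelled atoms. C3 is the furan carbon that sits between the ring oxygen and an unsubstituted ring carbon, remote from bromine; among the labelled atoms C3 has become more positive by 0.15 e on the way to the transition state, more than any other. Added up over the changing bonds that end at one atom, the Wiberg orders at the reactant end of the path, at the transition state and at the product end come to: C7 (C8-C7 and C7-O9): 1.89, 1.91, 1.87, the same within 0.10 at all three; C3 (C3-O9 and C5-C3): 1.64, 1.63, 1.89, at the transition state neither lowest nor highest by as much as 0.10.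

For the endo approach of the aldehyde to the furan, through a ring of six reacting atoms, the computation yields a barrier in electronic energy above the separated molecules at ωB97M-V/def2-TZVP//B3LYP-D3(BJ)/def2-SVP in the gas phase that comes to 26.5 kcal/mol.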